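How high is the barrier when the saturated ring of this molecule starts to move? Here is the structure I have in mind: `Nc1nccn2c1c(-c1cc3ccccc3[nH]1)n[c:5]2[C@@H:4]1[CH2:1][CH2:2][C@@H:6]([CH2:7]NC(=O)c2ccoc2)[CH2:8][CH2:3]1`. Behind both geometries and energies stands OrbMol v2 (a neural network potential). Start at the aromatic end of the drawing. A fused pair of aromatic rings carries an amino group and an indole, and the indole joins through the carbon next to its ring nitrogen. C5 belongs to this fused core and sits between two ring nitrogens. It is bonded to C4 of the saturated ring. The moving part is that ring, C4-C3-C8-C6-C2-C1, closed by the bond from C1 back to C4. C4 and C6 stand opposite each other, with C1-C2 along one side and C3-C8 along the other, and those four ring carbons carry hydrogens alone. C6 holds C7, a methylene that leads to an amide nitrogen, then a carbonyl, then a furan ring. The drawing sets the configuration at C4 and C6, yet it leaves the ring's shape open. How do C5 and C7 stand at the start? What shape does the ring reach at the end of this step? How far does its pucker travel on the way? What does the step cost in energy? What happens here is a cyclohexane ring passing out of its chair. C5 on C4 is equatorial and C7 on C6 is equatorial in the starting chair. The ring starts as a chair and ends as a twist-boat. The ring's puckering amplitude moves from 0.57 Å through 0.59 Å at the top of the barrier to 0.79 Å. The zero is the first minimum, with gas-phase electronic energy. The ring takes a climb of 11.7 kcal/mol to the saddle point. One initial conformer lies behind the barrier. The step ends 5.7 kcal/mol above its start. The potential approximates ωB97M-V with def2-TZVPD. In the twist-boat the ring faces a return barrier of 6.0 kcal/mol. The opposite chair lies beyond this step and was not calculated.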